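The forecaster saw the structures and the bonds that change, and it saw no number of the calculation. The reaction as drawn is `Cl[C:1]1=[CH:2][CH:7]=[CH:6]CC1.CN(C)C(=O)[C:8]#[CH:5]>>CN(C)C(=O)[C:8]1=[CH:5][C@:1]2(Cl)CC[C@H:6]1[CH:7]=[CH:2]2`. As drawn, from left to right, this step is a Diels-Alder reaction with an alkyne as the dienophile. Turning an acyl group about its bond to the alkyne carbon can give more than one saddle point, and only one of them is given here, so its barrier is not shown to be the lowest; a check of eight reactions of amide, aldehyde, trifluoromethyl ketone and diester alkynes (b3lyp-d3bj with def2-svp, up to five starts each) found two to four, the two lowest about the same in height on six, close on two. Here partner A is `Cl[C:1]1=[CH:2][CH:7]=[CH:6]CC1`, which bears C1, C2, C6 and C7, and partner B is `[CH:5]#[C:8]C(=O)N(C)C`, which bears C5 and C8. The ring of partner A has six members and carries its chlorine on C1, one end of the conjugated stretch that runs through C2 and C7 to C6. Partner B ends in C5, which bears a hydrogen, and its C8 carries the dimethylamide group. Two bonds form, C1-C5 and C6-C8. C2-C7 rises to a double bond, C1-C2 drops to a single bond, and C7-C6 drops to a single bond. The triple bond C5-C8 becomes the double bond of the new ring.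

The forecaster reasoned that the ring kept the diene in its reactive shape and spared a conformational penalty. It judged the amide to be a comparatively weak activator of the alkyne. The chlorine on C1 should draw electron density away from the end that must bond to C5, and the forecaster expected a cost at the new quaternary carbon. The forecaster argued that the pairing of the chlorine and the amide was poorly matched electronically and would add to the barrier. It concluded with one figure for the barrier that counted in these costs. The forecaster reasoned that C6 was the more accessible and more electron-rich end. On this reasoning C6-C8 should run ahead with the shorter forming distance, and C1-C5 should lag with the longer one. The forecaster inferred from an exothermic ring-forming step and intermediate lengths that the transition state would sit midway between reactants and product.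

The level is ωB97M-V/def2-TZVP//B3LYP-D3(BJ)/def2-SVP in the gas phase, the energies are given in electronic energy and a barrier is counted from the separated molecules, unless something else is named. The path runs in one stage. For the step the calculation gives a 17.3 kcal/mol barrier above the separated molecules, in electronic energy at ωB97M-V/def2-TZVP//B3LYP-D3(BJ)/def2-SVP in the gas phase. The blind forecast of 23.0 kcal/mol for the barrier in electronic energy above the separated molecules at ωB97M-V/def2-TZVP//B3LYP-D3(BJ)/def2-SVP in the gas phase turned out 5.7 kcal/mol too high. Between the two ends of the step stands a reaction energy that comes to -53.3 kcal/mol between the separate, relaxed molecules of the two sides, in electronic energy at ωB97M-V/def2-TZVP//B3LYP-D3(BJ)/def2-SVP in the gas phase. At the frontier orbitals of the two partners, the gap from the HOMO of partner B to the LUMO of partner A at B3LYP-D3(BJ)/def2-SVP, 5.8 eV, is larger than the gap from the HOMO of partner A to the LUMO of partner B at B3LYP-D3(BJ)/def2-SVP, 5.0 eV.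

The optimised transition state has C1-C5 measuring 2.15 Å at the transition state. The forecast of 2.35 Å for C1-C5 turned out 0.20 Å too long. At the other end of the diene stands C6-C8 measuring 2.36 Å. The forecast of 2.15 Å for C6-C8 turned out 0.21 Å too short. For comparison, the path closes with C1-C5 measuring 1.51 Å at the product end of the path and C6-C8 measuring 1.52 Å.

How far have the bonds come? By bond order is meant the Wiberg bond order in the IAO basis, by charge the IAO charge, at B3LYP-D3(BJ)/def2-SVP. The forming bonds stand at C1-C5 with a bond order of 0.35 at the transition state and C6-C8 with a bond order of 0.25. The ring of partner A shows C2-C7 with a bond order of 1.34, C1-C2 with a bond order of 1.45 and C7-C6 with a bond order of 1.54. The alkyne unit of partner B has C5-C8 with a bond order of 2.44. In terms of progress, C1-C5 has covered 35% of the way to its product bond order, and C6-C8 has covered 25% of the way to its product bond order. The two forming bonds have made 30% of their change in bond order on average, and the calculation assigns a synchronicity of 0.83 at the transition state. The blind forecast that the transition state would be central does not hold: the saddle point is early.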